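In `C[C:8](C)([CH2:2]C1CC1)[N+:9](C)(C)[O-:6]>>C[C:8](C)=[CH:2]C1CC1.C[N:9](C)[OH:6]`, H2-O6 forms, H2-C2 breaks and C8-N9 breaks. The reactant `C[C:8]([CH3:4])([CH2:2]C1CC1)[N+:9](C)(C)[O-:6]` holds a formally positive N9 bonded to a formally negative O6. Besides O6 and C8, N9 carries two methyl groups. C8 carries two methyl groups and the methylene carbon C2, and C2 in turn carries a three-membered ring. Each of the three carbons bonded to C8 bears hydrogens. O6 therefore has two kinds of hydrogen to choose from: one on the methylene carbon or one on a methyl group. The first kind gives the methylene hydrogen path, and its two products are `C[C:8](C)=[CH:2]C1CC1` and `CN(C)O`. C2-C8 rises to a double bond on this path. The second kind gives the methyl hydrogen path, `C[C:8](CC1CC1)([CH3:4])[N+:9](C)(C)[O-:6]>>C[C:8](CC1CC1)=[CH2:4].C[N:9](C)[OH:6]`. Here H4-O6 forms, H4-C4 breaks and C8-N9 breaks, and C4-C8 rises to a double bond. Its products are `[CH2:4]=[C:8](C)CC1CC1` and `C[N:9](C)[OH:6]`. Both paths lose C8-N9 and hand a hydrogen to O6, and they part at the carbon that gives up the hydrogen, C2 or C4. The formal charges on N9 and O6 are gone from both product sides, and the three-membered ring stands on C2 in the reactant and in both alkenes.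

Two measures serve to follow the paths: bond orders are Wiberg bond orders in the IAO basis and charges are IAO charges, at B3LYP-D3(BJ)/def2-SVP. How high is the barrier on each path? Where does each transition state stand along its path? Of the bonds that change, which has come furthest on each path? What charges do the moving hydrogen and the carbon it leaves carry? How do the two reaction energies compare?

Along the two reaction paths, the transition state is central in both paths. For the heights of these two saddle points, unless something else is named, barriers are counted from the reactant at its lowest located minimum and given in electronic energy, in the gas phase, at ωB97M-V/def2-TZVP//B3LYP-D3(BJ)/def2-SVP. Set beside each other, going from the methylene hydrogen path to the methyl hydrogen path raises the barrier in electronic energy above the reactant at its lowest located minimum at ωB97M-V/def2-TZVP//B3LYP-D3(BJ)/def2-SVP in the gas phase by 1.1 kcal/mol, from 25.1 kcal/mol to 26.2 kcal/mol. With both barriers in place, the methylene hydrogen path is favoured over the methyl hydrogen path, of the paths computed.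

What sets the two transition states apart? Several features can be put side by side at once. The two paths are about the same in the mean share of their change in bond order that the three forming and breaking bonds have made, the charge on C8, the charge on N9, the charge on O6 and the synchronicity, all at the transition state. Attention now turns to the moving hydrogen on each path. For the transfer of H2, at the transition state of the methylene hydrogen path, H2-C2 and H2-O6 are about equally far along. For the transfer of H4, H4-C4 and H4-O6 are about equally far along at the transition state of the methyl hydrogen path. How does C8-N9 stand against these two bonds on the methyl hydrogen path? Set beside H4-O6, at the transition state of the methyl hydrogen path, C8-N9 is further along than H4-O6, and at the transition state of the methyl hydrogen path, H4-C4 is less advanced than C8-N9.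

The carbon giving up the hydrogen is a methylene carbon bonded to the ring on one path and a methyl carbon bonded only to C8 on the other. What charges do these atoms carry at the saddle point? The calculation shows C2 with a charge of -0.29 e at the transition state of the methylene hydrogen path, and beside it H2 with a charge of 0.23 e. The optimised structure of the rival path has C4 with a charge of -0.44 e at the transition state of the methyl hydrogen path, and beside it H4 with a charge of 0.23 e.

What lies between the two sides of each reaction once the products have parted? The reaction energy in electronic energy between the separate, relaxed molecules of the two sides at ωB97M-V/def2-TZVP//B3LYP-D3(BJ)/def2-SVP in the gas phase on the methylene hydrogen path, 2.3 kcal/mol, is lower than that on the methyl hydrogen path, 4.0 kcal/mol. Last comes the pair of barriers from the method that supplied the geometries: the barrier in electronic energy above the reactant at its lowest located minimum at B3LYP-D3(BJ)/def2-SVP in the gas phase on the methylene hydrogen path, 14.0 kcal/mol, is lower than that on the methyl hydrogen path, 16.0 kcal/mol.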